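The forecaster's first thought on seeing the structures is a question: where do the hydrogens go? I write the step out in full: `[BH3-:8][NH3+:1].C[Si](C)(C)CC[CH:2]=[O:9]>>[BH2:8][NH2:1].C[Si](C)(C)CC[CH2:2][OH:9]`. The step drawn here, read from left to right, is a transfer of two hydrogens from an amine borane to a carbonyl group. Partner A is `[BH3-:8][NH3+:1]`, which bears N1, H1, H8 and B8, and partner B is `C[Si](C)(C)CC[CH:2]=[O:9]`, which bears C2 and O9.

I read the drawing before anything else. In partner A, B8 and N1 are bonded to each other. H8 is bonded to B8 and H1 is bonded to N1. The drawing puts a formal negative charge on B8 and a formal positive charge on N1. In partner B, C2 is double-bonded to O9. From C2 a chain of two methylene units runs to a silicon atom with three methyl groups. On the right side of the arrow, B8 and N1 are still bonded, C2 holds the former H8 and O9 holds the former H1. That fixes the changes. Two bonds form: H8-C2 and H1-O9. Two bonds break: B8-H8 and H1-N1. C2-O9 drops to a single bond.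

Now I follow the forecaster's reasoning. The forecaster reasoned that the hydride on boron would run ahead of the proton on nitrogen. It argued that the boron-hydrogen bond was weak. It argued that the nitrogen-hydrogen bond in the ammonium-like group was strong. The forecaster thought that H1 would stay close to N1 at the saddle point. H1-N1 should stretch only a little. The contact from H1 to O9 should still be long at that point. The forecaster judged that the average of the two transfers would put the saddle point near the middle of the path. The forecaster assumed a barrier counted from a weakly bound complex. It reasoned that such a barrier should include the entropy cost of organising the cyclic arrangement. It concluded that nothing in these structures should shift the figure much from what transfers of this kind would need.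

I go to the calculation now, and I take the atoms one at a time. H1 is the atom I follow. On the nitrogen side I find an H1-N1 distance of 1.04 Å at the reactant end of the path, and next an H1-N1 distance of 1.14 Å at the transition state. The forecast of 1.12 Å for H1-N1 came out 0.02 Å too short, which counts as a hit. On the oxygen side I find an H1-O9 distance of 1.37 Å. The forecast of 1.58 Å for H1-O9 came out 0.21 Å too long. The final value for that bond is an H1-O9 distance of 0.97 Å at the product end of the path.

H8 is my next atom. On the boron side the calculation has a B8-H8 distance of 1.23 Å at the reactant end of the path, and next a B8-H8 distance of 1.36 Å at the transition state. On the carbon side it has an H8-C2 distance of 1.41 Å, with an H8-C2 distance of 1.11 Å at the product end of the path as the final value.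

I turn from lengths to a second measure. The bond orders are of Wiberg's kind, in the IAO basis and the charges are IAO charges, at B3LYP-D3(BJ)/def2-SVP. For the moving proton I set H1-N1 with a bond order of 0.61 at the transition state beside H1-O9 with a bond order of 0.28. For the moving hydride I set B8-H8 with a bond order of 0.54 beside H8-C2 with a bond order of 0.40. The heavy atoms show C2-O9 with a bond order of 1.37 and B8-N1 with a bond order of 0.91.

How far has each bond come? H1-N1 has made 27% of its change in bond order, and H1-O9 has made 27% of its change in bond order. B8-H8 has made 45% of its change in bond order, and H8-C2 has made 43% of its change in bond order. On average the four forming and breaking bonds stand at 35% of their change in bond order. The blind forecast that the transition state would be central does not hold: this is an early transition state.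

Charge is my next question. Partner A has given up 0.26 e of charge at the transition state, and partner B has taken up 0.26 e of charge at the transition state. The oxygen shows a charge of -0.39 e on O9 at the reactant end of the path, and next a charge of -0.55 e on O9 at the transition state. Boron shows a charge of -0.35 e on B8 at the reactant end of the path, and next a charge of -0.17 e on B8 at the transition state.

Energy comes at the end of my list. Unless something else is named, an energy here is a free energy (low modes after Grimme, 1 M) at ωB97M-V/def2-TZVP on geometries from B3LYP-D3(BJ)/def2-SVP in the gas phase, and a barrier is counted from the complex of the two partners. The path has a single stage. For the step as a whole I have a reaction energy of -15.0 kcal/mol in free energy (low modes after Grimme, 1 M) between the minima at the two ends of the path at ωB97M-V/def2-TZVP//B3LYP-D3(BJ)/def2-SVP in the gas phase. For the climb I have a barrier in free energy (low modes after Grimme, 1 M) above the complex of the two partners at ωB97M-V/def2-TZVP//B3LYP-D3(BJ)/def2-SVP in the gas phase that comes to 14.9 kcal/mol. The blind forecast of 22.0 kcal/mol for the barrier in free energy (low modes after Grimme, 1 M) above the complex of the two partners at ωB97M-V/def2-TZVP//B3LYP-D3(BJ)/def2-SVP in the gas phase came out 7.1 kcal/mol too high.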